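The ring of atoms in which the bonds change can be read from the labels of this reaction: `C[C:7]#[N+:1][O-:5].CN(C)C(=O)[C:2]#[N:3]>>CN(C)C(=O)[c:2]1[o:5][n:1][c:7](C)[n:3]1`.

As drawn, from left to right, this step is a 1,3-dipolar cycloaddition of a nitrile oxide to a nitrile.

Which atoms does each molecule bring to that ring? The nitrile oxide `C[C:7]#[N+:1][O-:5]` brings three: C7, N1 and O5, joined in that sequence. C7 and N1 share a triple bond, and N1 and O5 share a single bond. N1 carries a formal positive charge and O5 a formal negative one. The second molecule, `CN(C)C(=O)[C:2]#[N:3]`, brings two: C2 and N3, which share the triple bond of its cyano group. At the saddle point these five atoms stand in one ring, closed by the two contacts between the molecules.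

What do the reacting atoms bear? C7 carries a methyl group. C2 carries the carbonyl carbon of a dimethylamide group, and the amide nitrogen on that carbon holds two methyl groups of its own. N1 has no substituent, and neither has N3 or O5. No hydrogen sits on any of the five atoms.

Which atoms meet? The carbon of the nitrile oxide meets the nitrogen of the cyano group, and C7-N3 forms. The oxygen of the nitrile oxide meets the carbon of the cyano group, and O5-C2 forms. Two new bonds therefore join the molecules, one at each end of the three-atom unit.

What becomes of the bonds already present? C7-N1 is drawn as a triple bond on the left and as a ring bond on the right, and the same is true of N3-C2. N1-O5 is drawn as a single bond on both sides.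

What stands at the end of the step? The product is `C[c:7]1[n:1][o:5][c:2](C(=O)N(C)C)[n:3]1`, a single molecule with a five-membered ring of two carbons, two nitrogens and one oxygen. Around this ring, O5 is bonded to N1 and C2, and N3 is bonded to C2 and C7. The methyl group stays on C7, the dimethylamide group stays on C2, and the formal charges are gone from the drawing.

Energies are electronic, at B3LYP-D3(BJ)/def2-SVP in the gas phase, counted from the complex of the two partners; how far a bond has come means the share made of its change in Wiberg bond order between the path's two ends. This step's barrier is 19.5 kcal/mol and its reaction energy -41.5 kcal/mol. The saddle point in numbers: C7-N3 1.99 Å (bond order 0.35) and O5-C2 2.23 Å (bond order 0.22).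

24%: so far, on the mean, the two forming bonds have come at the saddle point; over 59 steps of the class, computed alike, the median is 21%, and the middle eight tenths run from 19% to 23%: this step lies at the upper edge of that span, within a point of its end. These steps split at their median reaction energy, -52.5 kcal/mol: the more downhill half has its saddle points at a median of 20%, the other half at 22%: in this class the bonds have come less far at the saddle points of the more downhill steps; this step is of the less downhill half. Three classes, computed alike and ordered by their median reaction energies, each with that median and, behind it, the median of how far the bonds have come at its saddle points: this step's own class, 59 steps: -52.5 kcal/mol, 21%; 216 steps of the kind a four-electron ring opening of a 2H-oxete: -27.6 kcal/mol, 48%; 47 steps of the kind a [3,3]-sigmatropic shift of an allylic azide (Winstein rearrangement): +3.7 kcal/mol, 53%. Eight of ten or more of the steps of this step's class keep within 2 points of its median; allow for as much on a next step of the class; less far the more downhill that next step is.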